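`[H]/N=C(/N)[N@@H+:9]([O-:5])[CH:1]=C`

Notes to self on the vinyl shift. Two bonds matter: C1-O5 forms and N9-C1 breaks. Nothing else on the skeleton is redrawn.

Reactant is `[H]/N=C(/N)[N@@H+:9]([O-:5])[CH:1]=C`. N9 carries a formal positive charge and four substituents: one hydrogen, the oxide oxygen O5 with its formal negative charge, the amidine carbon, and the vinyl carbon C1. Product is `[H]/N=C(/N)[NH:9][O:5][CH:1]=C`. There the formal charges are gone, N9 keeps its hydrogen and the amidine carbon, and O5 now sits between N9 and C1. The N9-O5 link is drawn single on both sides. So the vinyl group moves from nitrogen to the neighbouring oxygen, and the reacting atoms C1, O5 and N9 form a ring of three atoms at the transition state.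

Questions to carry along the path. Where do C1 and O5 stand at the start of the stretch in which the bonds change, and what is the energy there? Where on that stretch does the transition state lie? How high is the top? Does the bond change come in one go or in separate phases? And what do the two bonds look like at the product end?

Conventions, so I do not mix things up later: unless something else is named, an energy here is an electronic energy at B3LYP-D3(BJ)/def2-SVP in the gas phase, and a barrier is counted from the minimum at the reactant end of the path. Also, bond orders are Wiberg bond orders in the IAO basis.

Start at the reactant end, looking at the distance from C1 to O5 and at the bond that still holds C1 on nitrogen. In the calculation, at 2% of the stretch of the path in which the bonds change the electronic energy at B3LYP-D3(BJ)/def2-SVP in the gas phase is 17.5 kcal/mol above the minimum at the reactant end of the path, with C1-O5 at 1.92 Å (bond order 0.17), N9-C1 at 1.47 Å (0.92).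

Next thing to look for is the top of the profile and its place on the stretch. The computed path says that the transition state comes at 35% of the stretch of the path in which the bonds change. As a verdict on position, judged by how far the bond changes have come, the transition state is early. The three-atom ring is worth a look right there: at 35% of the stretch of the path in which the bonds change the electronic energy at B3LYP-D3(BJ)/def2-SVP in the gas phase is 33.0 kcal/mol above the minimum at the reactant end of the path, with C1-O5 at 1.67 Å (bond order 0.51), N9-C1 at 1.61 Å (0.63).

How high is that as a barrier? The path's own level has a 33.0 kcal/mol barrier in electronic energy above the minimum at the reactant end of the path at B3LYP-D3(BJ)/def2-SVP in the gas phase. A single-point check on the same geometries yields a 34.6 kcal/mol barrier in electronic energy above the minimum at the reactant end of the path at ωB97M-V/def2-TZVP//B3LYP-D3(BJ)/def2-SVP in the gas phase.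

On the shape of the bond change, along the path the bonds change in one stage. For the midpoints of each bond, the bond-order curves say that C1-O5 is half changed at 37% of the stretch of the path in which the bonds change, and that N9-C1 is half changed at 45% of that stretch.

Last, go to the product end and check the same two contacts again, the new link from C1 to oxygen and the old one to nitrogen. Here the optimised path has it that at 96% of the stretch of the path in which the bonds change the electronic energy at B3LYP-D3(BJ)/def2-SVP in the gas phase is 9.1 kcal/mol below the minimum at the reactant end of the path, with C1-O5 at 1.40 Å (bond order 0.96), N9-C1 at 2.06 Å (0.04).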